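Begin with what the forecaster could see: the structures, the list of bonds that change, the level and the medium. And what could it not see? Any number of the calculation. So take that seat yourself for a moment, and read the reaction as drawn: `C[N-:7][N+:9]#[C:2]c1ccccc1.CC(=O)[C:8]#[CH:4]>>CC(=O)[c:8]1[c:2](-c2ccccc2)[n:9][n:7](C)[cH:4]1`.

The step drawn here, read from left to right, is a 1,3-dipolar cycloaddition of a nitrile imine to an alkyne.

Partner A is `C[N-:7][N+:9]#[C:2]c1ccccc1`, which bears C2, N7 and N9, and partner B is `[CH:4]#[C:8]C(C)=O`, which bears C4 and C8.

Now look at the drawing with me. In partner A, N9 stands in the middle of a chain of three atoms, joined to C2 by a triple bond and to N7 by a single bond. N9 carries the formal positive charge and N7 the formal negative one. C2 bears a phenyl ring and N7 bears a methyl group. In partner B, C8 and C4 are joined by a triple bond, C8 bears the acetyl group and C4 bears a hydrogen. What has to happen? C2-C8 forms and N7-C4 forms. The new ring holds five atoms: C2, C8, C4, N7 and N9.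

What would you say about the climb from these structures alone? The forecaster judged the nitrile imine a highly reactive dipole. It reasoned that the acetyl group would lower the acceptor orbital of the alkyne. So the barrier above the complex of the two partners should be low. And what of the saddle point itself? The forecaster reasoned that a strongly exothermic ring closure and a low barrier would mean an early transition state. It expected both forming bonds to be still long there.

Now open the calculation. What shape does the path take? The path runs in one stage, and its saddle point has a single imaginary frequency of 304i cm-1.

How high is that saddle point, then? For the energies, here the level is ωB97M-V/def2-TZVP//B3LYP-D3(BJ)/def2-SVP in the gas phase, energies are told in electronic energy and a barrier is measured from the complex of the two partners, save where something else is named. The calculation gives a barrier that comes to 6.9 kcal/mol above the complex of the two partners, in electronic energy at ωB97M-V/def2-TZVP//B3LYP-D3(BJ)/def2-SVP in the gas phase. The blind forecast of 10.0 kcal/mol for the barrier in electronic energy above the complex of the two partners at ωB97M-V/def2-TZVP//B3LYP-D3(BJ)/def2-SVP in the gas phase was 3.1 kcal/mol too high.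

Once the ring has closed, the balance of the step stands at a -112.7 kcal/mol reaction energy between the minima at the two ends of the path, in electronic energy at ωB97M-V/def2-TZVP//B3LYP-D3(BJ)/def2-SVP in the gas phase.

Which pair of frontier orbitals lies closer in energy? The gap from the HOMO of partner A to the LUMO of partner B at B3LYP-D3(BJ)/def2-SVP, 4.0 eV, is smaller than the gap from the HOMO of partner B to the LUMO of partner A at B3LYP-D3(BJ)/def2-SVP, 6.0 eV.

Next, go to the geometry of the saddle point and take the forming bonds in turn. The optimised structure has C2-C8 at 2.55 Å at the transition state. The forecast of 2.35 Å for C2-C8 was 0.20 Å too short.

Now the nitrogen side of the ring, where the calculation places N7-C4 at 2.20 Å. The forecast of 2.25 Å for N7-C4 was 0.05 Å too long, which counts as a hit.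

Where do these two bonds end up? The path closes with C2-C8 at 1.44 Å at the product end of the path and N7-C4 at 1.35 Å.

Distances are one measure, and electrons are another. For what comes now, the charges are IAO charges and the bond orders are of Wiberg's kind, in the IAO basis, at B3LYP-D3(BJ)/def2-SVP. What do the forming bonds look like in those terms? The bond order of C2-C8 at the transition state, 0.14, is smaller than that of N7-C4, 0.26.

And the bonds that were there from the start? You can read off N9-N7 with a bond order of 1.41 at the transition state, C2-N9 with a bond order of 2.14 and C8-C4 with a bond order of 2.56.

What about the charges on the atoms that carry the new bonds? Look at the carbon of partner A, where the calculation has C2 with a charge of -0.05 e at the reactant end of the path and C2 with a charge of 0.06 e at the transition state. Its nitrogen partner across the ring comes with N7 with a charge of -0.27 e at the reactant end of the path and N7 with a charge of -0.20 e at the transition state. On partner B, you find C8 with a charge of -0.08 e at the reactant end of the path and C8 with a charge of -0.12 e at the transition state. Beside it stands C4 with a charge of -0.16 e at the reactant end of the path and C4 with a charge of -0.17 e at the transition state.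

And the motion across the saddle point? Of the stretching of the two forming bonds in the imaginary mode, C2-C8 makes up 38%, and of the stretching of the two forming bonds in the imaginary mode, N7-C4 makes up 62%.

How far has each forming bond come? C2-C8 has made 10% of its change in bond order at the transition state, and N7-C4 has made 18% of its change in bond order. The two forming bonds have made 14% of their change in bond order on average, with a synchronicity of 0.71 at the transition state.

So where on the path does the saddle point lie? The blind forecast that the transition state would be early holds: the saddle point is early.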